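`C[C:3](C)=[N+:6]=[N-:4].C1COC([C:1]#[CH:8])O1`

Let us start at the board with what sits where. Two methyl groups sit on C3, the carbon end of the diazo unit, and N6 joins C3 to the terminal N4. On the alkyne, C8 carries a single hydrogen and C1 carries the dioxolane ring through its acetal carbon. Here is the step as drawn: `C[C:3](C)=[N+:6]=[N-:4].C1COC([C:1]#[CH:8])O1>>C[C:3]1(C)[N:6]=[N:4][C:1](C2OCCO2)=[CH:8]1`. As drawn, from left to right, this step is a 1,3-dipolar cycloaddition of a diazo compound to an alkyne. We see two bonds form, C3-C8 and N4-C1, and the ring of the transition state has five atoms.

We begin with what a forecaster reasoned before any calculation. The forecaster reasoned that the two methyl groups on C3 would make the diazo unit a better donor. It argued that the dioxolane group on C1 would lower the alkyne's acceptor orbital only slightly. It expected the bending of the linear alkyne to push the barrier up. It expected the step to run downhill, with two sigma bonds taking the place of two pi bonds.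

Now we need an energy, and a convention for it: the level is ωB97M-V/def2-TZVP//B3LYP-D3(BJ)/def2-SVP in the gas phase, the energies are given in electronic energy and a barrier is counted from the complex of the two partners, unless something else is named. The calculation gives a barrier of 14.9 kcal/mol above the complex of the two partners, in electronic energy at ωB97M-V/def2-TZVP//B3LYP-D3(BJ)/def2-SVP in the gas phase. The blind forecast of 17.0 kcal/mol for the barrier in electronic energy above the complex of the two partners at ωB97M-V/def2-TZVP//B3LYP-D3(BJ)/def2-SVP in the gas phase came out 2.1 kcal/mol too high.

The same saddle point can be quoted in other kinds of energy, and we walk through them in turn. Adding zero-point energy, we write a barrier of 15.1 kcal/mol above the complex of the two partners, in electronic energy with zero-point energy at ωB97M-V/def2-TZVP//B3LYP-D3(BJ)/def2-SVP in the gas phase. Enthalpy comes next, with a barrier of 14.0 kcal/mol above the complex of the two partners, in enthalpy at ωB97M-V/def2-TZVP//B3LYP-D3(BJ)/def2-SVP in the gas phase. The harmonic free energy brings a barrier of 18.2 kcal/mol above the complex of the two partners, in free energy (harmonic, 1 atm) at ωB97M-V/def2-TZVP//B3LYP-D3(BJ)/def2-SVP in the gas phase.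

Now the soft vibrations. In the treatment of low modes after Grimme, each vibration's entropy lies between that of a harmonic oscillator and that of a free rotor, the softer vibration sitting closer to the rotor, while zero-point energy and enthalpy stay harmonic. On the board this gives a barrier of 16.9 kcal/mol above the complex of the two partners, in free energy (low modes after Grimme, 1 atm) at ωB97M-V/def2-TZVP//B3LYP-D3(BJ)/def2-SVP in the gas phase. We change the standard state and write a barrier of 18.2 kcal/mol above the complex of the two partners, in free energy (harmonic, 1 M) at ωB97M-V/def2-TZVP//B3LYP-D3(BJ)/def2-SVP in the gas phase. With the low modes treated after Grimme, the same change gives a barrier of 16.9 kcal/mol above the complex of the two partners, in free energy (low modes after Grimme, 1 M) at ωB97M-V/def2-TZVP//B3LYP-D3(BJ)/def2-SVP in the gas phase.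

Next we keep the geometries and change the method. With the saddle point and the minima on both sides kept as optimised at B3LYP-D3(BJ)/def2-SVP, the barrier in electronic energy above the complex of the two partners in the gas phase comes to 14.5 kcal/mol at B3LYP-D3(BJ)/def2-SVP, 14.8 kcal/mol at M06-2X/6-31G(d), 15.8 kcal/mol at ωB97X-D/6-311+G(d,p), 16.4 kcal/mol at ωB97X-D/def2-SVP and 14.9 kcal/mol at ωB97M-V/def2-TZVP. Taking these one at a time, going from B3LYP-D3(BJ)/def2-SVP to M06-2X/6-31G(d)//B3LYP-D3(BJ)/def2-SVP, in electronic energy in the gas phase, moves the barrier, counted from the complex of the two partners, by 0.3 kcal/mol: the two values count as about the same. Likewise, going from B3LYP-D3(BJ)/def2-SVP to ωB97X-D/6-311+G(d,p)//B3LYP-D3(BJ)/def2-SVP, in electronic energy in the gas phase, raises the barrier, counted from the complex of the two partners, by 1.3 kcal/mol. On the same board, going from B3LYP-D3(BJ)/def2-SVP to ωB97X-D/def2-SVP//B3LYP-D3(BJ)/def2-SVP, in electronic energy in the gas phase, raises the barrier, counted from the complex of the two partners, by 1.9 kcal/mol.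

Last come the continuum solvents. The barrier, counted from the complex of the two partners, falls by 1.1 kcal/mol on the way from the gas phase into a conductor-like polarizable continuum model of acetonitrile, at B3LYP-D3(BJ)/def2-SVP, in electronic energy, and the barrier, counted from the complex of the two partners, falls by 1.2 kcal/mol on the way from the gas phase into the SMD (solvation model based on density) continuum model of acetonitrile, at B3LYP-D3(BJ)/def2-SVP, in electronic energy. The barrier, counted from the complex of the two partners, moves by 0.6 kcal/mol on the way from the gas phase into a conductor-like polarizable continuum model of toluene, at B3LYP-D3(BJ)/def2-SVP, in electronic energy: the two values count as about the same, and the barrier, counted from the complex of the two partners, moves by 0.7 kcal/mol on the way from the gas phase into the SMD (solvation model based on density) continuum model of toluene, at B3LYP-D3(BJ)/def2-SVP, in electronic energy: the two values count as about the same.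

We finish where the step leads. The path closes with a reaction energy of -52.0 kcal/mol between the minima at the two ends of the path, in electronic energy at B3LYP-D3(BJ)/def2-SVP in the gas phase. We also have a reaction energy of -57.9 kcal/mol between the minima at the two ends of the path, in electronic energy at ωB97M-V/def2-TZVP//B3LYP-D3(BJ)/def2-SVP in the gas phase. The blind forecast of -45.0 kcal/mol for the reaction energy in electronic energy between the minima at the two ends of the path at ωB97M-V/def2-TZVP//B3LYP-D3(BJ)/def2-SVP in the gas phase came out 12.9 kcal/mol too high.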